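`C/[N:9]=[CH:1]/[CH:3]=[C:5](/CC#N)[O:2][C:7](C)=O>>C[N:9](/[CH:1]=[CH:3]\[C:5](CC#N)=[O:2])[C:7](C)=O`

`C/[N:9]=[CH:1]/[CH:3]=[C:5](/c1cccc(F)c1)[O:2][C:7](C)=O>>C[N:9](/[CH:1]=[CH:3]\[C:5](c1cccc(F)c1)=[O:2])[C:7](C)=O`

One class holds both reactions shown: taken from left to right as drawn, either one is a 1,5-shift of an acyl group from oxygen to nitrogen.

The single change between the two: the group on C5. The cyanomethyl member has a cyanomethyl group there, a methylene carbon bonded to C5 and bearing the cyano group. The 3-fluorophenyl member has a 3-fluorophenyl group there, a ring carbon bonded straight to C5, with the fluorine meta to that carbon. The rest of the drawing is common to both members, so I'll write the bonds down once. Left-hand side, in each member: an open chain, with N9 carrying a methyl group and double-bonded to C1, C1 single-bonded to C3, C3 double-bonded to C5, and C5 bearing O2, which carries the acetyl group through C7. Right-hand side, in each member: an open chain again, with the acetyl group on N9. New on the right is N9-C7; gone is O2-C7. N9-C1 drops to a single bond, C1-C3 rises to a double bond, C3-C5 drops to a single bond, and C5-O2 rises to a double bond, a ketone carbonyl. Where the varied group sits: on C5 on each side, an atom whose bonds to O2 and C3 change. That puts it next to O2 and C3, and N9 lies three bonds from C5, through C3 and C1.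

Right-hand side less left-hand side, taken between the reactant and the product, each at its lowest located minimum: that is either member's reaction energy; the level B3LYP-D3(BJ)/def2-SVP and electronic energy are common to the four reaction energies; two reaction energies within 1.0 kcal/mol of each other are too close to call; otherwise the more negative one is named as the lower; structures are not part of the comparison: reactants and products are the gas-phase ones in both media.

The cyanomethyl member has a reaction energy of -12.5 kcal/mol in the gas phase, the 3-fluorophenyl member one of -12.4 kcal/mol; the two differ by 0.1 kcal/mol: too close to call.

Taken in a conductor-like polarizable continuum model of acetonitrile, the reaction energy is -14.5 kcal/mol in the cyanomethyl member's case and -13.1 kcal/mol in the 3-fluorophenyl member's: a difference of 1.4 kcal/mol, and the cyanomethyl member lies lower.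

On paper, the 3-fluorophenyl member's reaction forwards and the cyanomethyl member's backwards add up to an exchange, whose energy is the 3-fluorophenyl member's reaction energy less the cyanomethyl member's.

Putting the conductor-like model of acetonitrile in place of the gas phase shifts the cyanomethyl member's reaction energy by -2.0 kcal/mol and the 3-fluorophenyl member's by -0.7 kcal/mol; with its sign, the difference is +0.1 kcal/mol before and +1.4 kcal/mol after the change, 1.3 kcal/mol apart.

Within the class (168 counted pairs from 147 reactions), a reaction energy shifts by 2.0 kcal/mol in the median, a difference by 1.1 kcal/mol (sizes only); eight in ten differences change by 2.2 kcal/mol at most; for the 107 pairs that can be ranked in the gas phase, the ranking in the conductor-like model of acetonitrile is the same in 82, reversed in 2 and too close to call in 23; the pairs counted for the class include this pair.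

For a pair of the class that was not counted, estimate the difference in the conductor-like model of acetonitrile by the one in the gas phase; eight times out of ten the two lie within 2.2 kcal/mol; the ranking is kept in 82 of 107 ranked pairs; for a single reaction energy the median shift is 2.0 kcal/mol: above a difference's 1.1 kcal/mol, yet under twice that; whether the continuum model is right in itself, these counts do not say.

In this pair the difference changes by 1.3 kcal/mol, within the rule's 2.2 kcal/mol; the call is too close in the gas phase; in the conductor-like model of acetonitrile the lower reaction energy belongs to the cyanomethyl member.

How often such an estimate holds was counted on some computed cases of the class; for further cases it may hold less often.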